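The bonds that have to be made and broken can be read off the drawn step, `CC(C)(C)[C@H:8]1[CH:1]=[C:9](C)[O:3]1>>CC(C)(C)/[CH:8]=[CH:1]\[C:9](C)=[O:3]`. O3-C8 breaks. O3-C9 rises to a double bond and C1-C8 rises to a double bond, while C9-C1 drops to a single bond. Those are the four bonds in play. Of these, O3-C8 alone vanishes from the drawing; the other three link the same atoms on both sides.

Now the atoms around them. The reactant `C[C:9]1=[CH:1][C@H:8](C(C)(C)C)[O:3]1` holds a four-membered ring made of one oxygen and three carbons. Its double bond joins C1 to C9. C9 carries the methyl group, C8 carries the tert-butyl group and a hydrogen, and O3 bridges C8 and C9. The product `C[C:9](=[O:3])/[CH:1]=[CH:8]\C(C)(C)C` is an open chain, with a ketone carbonyl at C9 and a carbon-carbon double bond joining C1 to C8. Reactant and product are isomers, so the step moves no atom from one molecule to another.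

The step drawn here, read from left to right, is a four-electron ring opening of a 2H-oxete.

Several questions are open. Does the path pass through an intermediate? Where on the path does the transition state lie? How far has the breaking bond O3-C8 come around that point? How high is the barrier, and where does the product end stand against the reactant end?

Following the molecule along the path takes a convention for its energies and bonds. Unless something else is named, an energy here is an electronic energy at B3LYP-D3(BJ)/def2-SVP in the gas phase, and a barrier is counted from the minimum at the reactant end of the path. For the bonds, the bond orders are of Wiberg's kind, in the IAO basis and the charges are IAO charges.

Does the way to the open chain lead through a minimum between the two ends? The path runs in one stage.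

The bond to watch along this path is O3-C8, the ring bond between the oxygen and the carbon that bears the tert-butyl group. Its length and its bond order are what to look at here. 6% into the stretch of the path in which the bonds change, the electronic energy at B3LYP-D3(BJ)/def2-SVP in the gas phase stands at 7.8 kcal/mol above the minimum at the reactant end of the path; O3-C8 is 1.64 Å long (bond order 0.83).

Where, then, is the highest point of the path? The transition state comes at 60% of the stretch of the path in which the bonds change. How does that place stand when measured by the progress of the bonds? Judged by how far the bond changes have come, the transition state is central. And where does the breaking bond stand on that scale? O3-C8 is half changed at 58% of the stretch of the path in which the bonds change.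

At the transition state there are again two things to look at in the molecule, the length of O3-C8 and its bond order, now with the energy of the saddle point beside them. 60% into the stretch of the path in which the bonds change, the electronic energy at B3LYP-D3(BJ)/def2-SVP in the gas phase stands at 28.4 kcal/mol above the minimum at the reactant end of the path; O3-C8 is 2.05 Å long (bond order 0.46).

The point at 60% of that stretch is not the path's end: its energy stands 50.3 kcal/mol above the minimum at the product end of the path. The step comes with a -21.9 kcal/mol reaction energy in electronic energy between the minima at the two ends of the path at B3LYP-D3(BJ)/def2-SVP in the gas phase.

How high, then, is the climb from the four-membered ring? The climb comes out as a barrier of 28.4 kcal/mol in electronic energy above the minimum at the reactant end of the path at B3LYP-D3(BJ)/def2-SVP in the gas phase. Beside it stands a barrier of 31.5 kcal/mol in electronic energy above the minimum at the reactant end of the path at ωB97M-V/def2-TZVP//B3LYP-D3(BJ)/def2-SVP in the gas phase.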